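Reactant end of the path, where no bond has started to change yet. The step as drawn, reacting atoms labelled: `CC(C)(C)O[C@H:1]1[CH:9]=[CH:3][CH2:2]1>>CC(C)(C)O/[CH:1]=[CH:9]/[CH:3]=[CH2:2]`. The step drawn here, read from left to right, is an electrocyclic ring opening of a cyclobutene.

Left side, atom by atom. The reactant is a four-membered carbon ring with one double bond in it and one oxygen substituent on it. Going round the ring: C1, C9, C3, C2, and back to C1. The double bond is C9-C3. C1 sits next to C9 and carries one hydrogen plus the oxygen of a tert-butoxy group; it is also the one stereocentre of the drawn reactant. C2 is a plain methylene, two hydrogens and no substituent, bonded to C3 and to C1. C9 and C3 carry one hydrogen each and nothing else. So the ring's single substituent stands on one end of the bond that is going to break, and the other end, C2, bears hydrogens alone. The central carbon of the tert-butyl group holds three methyl groups, and none of these carbons is a labelled atom.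

Now the right side. The product is an open chain of the same four carbons, running C1, C9, C3, C2, with two double bonds in it and the tert-butoxy group still on C1. Bond by bond: C1-C2 breaks, and the ring is gone with it. C1-C9 rises to a double bond. C3-C2 rises to a double bond. C9-C3 drops to a single bond. That makes one bond lost and three changes of order, all among the same four carbons. No new bond forms between atoms that were apart in the reactant, and no hydrogen changes its carbon. The carbon-oxygen bond at C1 is single on both sides as drawn. C1 ends up as a double-bond carbon holding one hydrogen and the oxygen, so the stereocentre is gone. C2 ends up as the methylene at the far end of the chain, with its two hydrogens.

A bond's progress is the share made of its change in Wiberg bond order from end to end of the path; the energies, electronic, in the gas phase, at B3LYP-D3(BJ)/def2-SVP, count from the minimum at the reactant end of the path. 23.4 kcal/mol is the barrier, -13.9 kcal/mol the reaction energy. The saddle point in numbers: C1-C2 2.13 Å (bond order 0.55). The breaking bond has come 46% of its way at the saddle point; the 210 steps of its class computed alike show a median of 45%, eight of ten between 41% and 49%: this step lies inside that span. These steps split at their median reaction energy, -9.5 kcal/mol: the more downhill half has its saddle points at a median of 46%, the other half at 43%: 3 points apart, the more downhill half the further along, but step by step no tie bears it out (a correlation of +0.08 between reaction energy and progress): in this class the two halves do not part clearly; this step is of the more downhill half. Over 87 classes computed alike the classes' saddle points lie at a median of 27% in the most downhill third of the classes, by their median reaction energies (-107.9 kcal/mol to -31.5 kcal/mol), of 39% in the middle third and of 51% in the third at the uphill end (-9.5 kcal/mol to +39.7 kcal/mol); this step's class, at -9.5 kcal/mol, stands in the last third; for related steps textbooks know this direction, the more downhill the earlier the saddle point, as the Hammond postulate; inside this step's own class, as said, the halves do not show it. Within 4 points of the median of this step's class: there lie eight of ten or more of its steps, and so much a next step of the class has to allow for.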